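In the reactant `C[CH:6]([NH:3]/[N:7]=[CH:9]/O)[CH3:2]`, C6 carries one hydrogen, two methyl groups and the nitrogen N3. One of these methyl groups is C2. N3 bears a hydrogen and is joined to N7, N7 is drawn with a double bond to C9, and C9 holds a hydroxyl group and one hydrogen.

What has to change to reach `C[CH-:6]/[NH+:3]=[N:7]\[C@@H:9](O)[CH3:2]`? The methyl carbon C2 leaves C6 and ends on C9: C6-C2 breaks and C2-C9 forms. The chain from C6 through N3 and N7 to C9 stays linked throughout.

What do the drawn structures show for the bonds of that chain? N3-N7 rises to a double bond. C9-N7 drops to a single bond. In the product a double bond is drawn between the two nitrogen atoms, C6 has a formal negative charge, N3 a formal positive one, and C9 is now a stereocentre with four different groups.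

Where do the geometries come from? The saddle point and the minima on both sides of it were optimised at B3LYP-D3(BJ)/def2-SVP in the gas phase, and the two remaining levels are single points on those structures.

How is the climb counted? The convention comes before any energy: barriers are counted from the minimum at the reactant end of the path; unless something else is named they are given in electronic energy, in the gas phase, at B3LYP-D3(BJ)/def2-SVP.

How high is the barrier for moving a methyl group across this chain, and what does each level say? In the calculation, keeping the structures of the saddle point and of the minima on both sides as B3LYP-D3(BJ)/def2-SVP gave them, the barrier in electronic energy above the minimum at the reactant end of the path in the gas phase is 64.1 kcal/mol at B3LYP-D3(BJ)/def2-SVP, 67.8 kcal/mol at M06-2X/def2-TZVP and 68.0 kcal/mol at ωB97M-V/def2-TZVP.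

What does the product cost against the reactant? At the geometry's own level the step has a reaction energy of 23.7 kcal/mol in electronic energy between the minima at the two ends of the path at B3LYP-D3(BJ)/def2-SVP in the gas phase. The next level yields a reaction energy of 24.9 kcal/mol in electronic energy between the minima at the two ends of the path at M06-2X/def2-TZVP//B3LYP-D3(BJ)/def2-SVP in the gas phase. The third one yields a reaction energy of 25.7 kcal/mol in electronic energy between the minima at the two ends of the path at ωB97M-V/def2-TZVP//B3LYP-D3(BJ)/def2-SVP in the gas phase.

How do the other two barriers stand against that of the geometry's own level? For the saddle point of this methyl transfer, in electronic energy in the gas phase, the change from B3LYP-D3(BJ)/def2-SVP to M06-2X/def2-TZVP//B3LYP-D3(BJ)/def2-SVP raises the barrier, counted from the minimum at the reactant end of the path, by 3.7 kcal/mol. For the same saddle point, in electronic energy in the gas phase, the change from B3LYP-D3(BJ)/def2-SVP to ωB97M-V/def2-TZVP//B3LYP-D3(BJ)/def2-SVP raises the barrier, counted from the minimum at the reactant end of the path, by 3.8 kcal/mol.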